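In `N#Cc1ccc([C@@H:6]2[CH:7]=[CH:5][CH2:3]2)cc1` a four-membered carbocycle carries a single substituent. C6, a saturated ring carbon with one hydrogen, bears an aryl ring, and that aryl ring holds a cyano group para to C6. The ring neighbours of C6 are C7 and C3. C7 is an alkene carbon with one hydrogen, doubly bonded to C5, and C5 is joined to C3, a methylene carbon with no substituent. The aryl group therefore stands on a saturated carbon, one bond away from the alkene carbon C7, and as drawn the aryl ring is not conjugated with the ring double bond.

The reaction as drawn is `N#Cc1ccc([C@@H:6]2[CH:7]=[CH:5][CH2:3]2)cc1>>N#Cc1ccc(/[CH:6]=[CH:7]/[CH:5]=[CH2:3])cc1`. The labels trace what has to happen. C6-C3, the ring bond between the substituted carbon and the methylene carbon, breaks, so the four-membered ring opens to a chain of the same four carbons. No new sigma bond forms and no atom leaves: reactant and product are isomers. The electrons of the broken bond and of the ring alkene are redistributed over the chain. C6-C7 rises to a double bond, C5-C3 rises to a double bond, and C7-C5 drops to a single bond. The product `[CH2:3]=[CH:5]/[CH:7]=[CH:6]/c1ccc(C#N)cc1` is thus a conjugated diene with a terminal methylene group at C3 and the aryl group on C6. The double bond between C6 and C7 is drawn trans, with the aryl group and C5 on opposite sides. The aryl ring and the cyano group pass through the step with their bonds unchanged, and in the product the aryl ring is conjugated with the diene as drawn.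

No structure was relaxed in a solvent: each number there rests on single points at the gas-phase geometries and is set against the gas phase; energies are electronic, at B3LYP-D3(BJ)/def2-SVP, the barrier counted from the minimum at the reactant end of the path; 0.5 kcal/mol or less counts as about the same. The calculation gives the opening of this ring a barrier of 27.6 kcal/mol in the gas phase. Acetonitrile lowers the barrier by 0.1 kcal/mol in the conductor-like model and raises it by 0.4 kcal/mol in SMD: both count as about the same as in the gas phase. Toluene leaves the barrier unchanged to the tenth of a kcal/mol in the conductor-like model and raises it by 0.6 kcal/mol in SMD: the first counts as about the same as in the gas phase. Between the two solvents in the conductor-like model the barrier differs by 0.1 kcal/mol, which counts as about the same. By charge is meant the IAO charge. The labelled atoms are the four ring carbons as drawn, with C6 bearing the aryl group, C7 and C5 the alkene carbons and C3 the methylene carbon; at them C6-C3 breaks, C6-C7 and C5-C3 each rise to a double bond, and C7-C5 drops to a single bond. At the transition state the labelled atoms bear about as much charge, signs aside, as at the reactant end of the path. Of every 100 steps computed alike whose labelled atoms bear about as much charge, signs aside, at the transition state, acetonitrile in the conductor-like model lowers the barrier in 48, leaves it about the same in 35 and raises it in 17: this step is one of the 35 with about the same barrier; in SMD acetonitrile leaves this step's barrier about the same.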